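How high is the barrier for `O=[CH:3][CH2:1][C:8](O)=[CH2:5]>>O=[CH:3][C:8]1(O)[CH2:5][CH2:1]1`, and what does the transition state look like?

From the structures alone a forecaster judged that the step would be a skeletal rearrangement in a single motion. Let us read the drawing slowly to see what that involves. On the left, C1 is a methylene carbon bonded to the aldehyde carbon C3 and to C8. C8 carries a hydroxyl group and a double bond to the methylene end C5. On the right, C3 is bonded to C8, and C1, C5 and C8 make up a three-membered ring. So C1-C3 breaks, C8-C3 forms, C1-C5 forms as a new bond, and C8-C5 drops to a single bond. The hydroxyl group stays on C8, and C3 keeps its aldehyde oxygen. The reacting atoms are C1, C3, C5 and C8, and at the transition state they form a ring of four atoms. Keep those four carbons in view while we follow the reasoning.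

The forecaster pictured C3 shifting from C1 across to C8, with C1 swinging over to C5 to close the ring. It reasoned that a small cyclic array of four carbons would handle such an electron flow poorly. The forecaster argued that the migrating C3 would have to bridge C1 and C8 during the shift. It thought that the hydroxyl group on C8 could lend electron density to developing cationic character. The forecaster assumed that the aldehyde could take up some charge from the migrating carbon. Those two effects should soften the cost only somewhat. The forecaster expected a bridged transition state with the new ring partly formed, and it reasoned its way to a figure for the barrier from that picture. The forecaster reasoned that the three partial bonds would be of comparable extent. It guessed a length for the breaking C1-C3 and a length for the forming C1-C5. The forecaster concluded that the transition state would sit midway along the path.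

Now to the calculation, one question at a time. Barriers are counted from the minimum at the reactant end of the path; unless something else is named they are given in electronic energy, in the gas phase, at ωB97M-V/def2-TZVP//B3LYP-D3(BJ)/def2-SVP. The climb for this rearrangement comes out as a 75.5 kcal/mol barrier in electronic energy above the minimum at the reactant end of the path at ωB97M-V/def2-TZVP//B3LYP-D3(BJ)/def2-SVP in the gas phase. The blind forecast of 62.0 kcal/mol for the barrier in electronic energy above the minimum at the reactant end of the path at ωB97M-V/def2-TZVP//B3LYP-D3(BJ)/def2-SVP in the gas phase lies 13.5 kcal/mol under the calculated value. The step as a whole carries a reaction energy of 4.5 kcal/mol in electronic energy between the minima at the two ends of the path at ωB97M-V/def2-TZVP//B3LYP-D3(BJ)/def2-SVP in the gas phase.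

Now to the geometry of the pass, and the forming ring bond is the place to begin. The optimised structure has C1-C5 at 2.12 Å at the transition state. The forecast of 2.05 Å for C1-C5 is 0.07 Å shorter than the calculated value and counts as a hit. For comparison, the ring bond comes to C1-C5 at 1.49 Å at the product end of the path.

Turn now to the bond that breaks. The path takes this bond from C1-C3 at 1.52 Å at the reactant end of the path to C1-C3 at 1.54 Å at the transition state. The forecast of 2.15 Å for C1-C3 is 0.61 Å longer than the calculated value.

One more bond belongs in this survey, the one joining the aldehyde carbon to its new neighbour. The calculation places C8-C3 at 1.65 Å, with C8-C3 at 1.49 Å at the product end of the path for comparison. In direct comparison, C8-C3 at the transition state, 1.65 Å, is shorter than C1-C5, 2.12 Å, and C8-C3 at the transition state, 1.65 Å, is longer than C1-C3, 1.54 Å.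

How far each bond has come is the remaining question, and it needs bond orders. Here by bond order is meant the Wiberg bond order in the IAO basis, by charge the IAO charge, at B3LYP-D3(BJ)/def2-SVP. The two forming bonds have a C1-C5 bond order of 0.43 at the transition state and a C8-C3 bond order of 0.69. The bond on its way out has a C1-C3 bond order of 0.87, and the old double bond has a C8-C5 bond order of 1.41. The motion across the pass is described by a single imaginary frequency of 567i cm-1, and of the stretching of the three forming and breaking bonds in the imaginary mode, C1-C5 makes up 63%. C1-C5 stands at 42% of its change in bond order at the transition state, and C8-C3 stands at 69% of its change in bond order. C1-C3 stands at 11% of its change in bond order. The three partial bonds thus differ more in extent than the forecaster expected. On average the three forming and breaking bonds stand at 41% of their change in bond order. The blind forecast that the transition state would be central holds: this is a central transition state.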